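`C[N@H+:1](CC#N)[BH3-:4].[CH2:5]=[O:6]`

I read a scheme like this the way I read any reaction drawing: atoms first. N1 of the amine borane carries a methyl group, a methylene with a cyano group on it, the hydrogen H1 and the boron B4. B4 carries three hydrogens, among them H4. As drawn, N1 has a formal plus charge and B4 a formal minus charge. Beside this molecule stands the partner with the carbonyl group, C5 double-bonded to O6, with two hydrogens on C5.

Written out with labels, the step is `C[N@H+:1](CC#N)[BH3-:4].[CH2:5]=[O:6]>>C[N:1](CC#N)[BH2:4].[CH3:5][OH:6]`.

As drawn, from left to right, this step is a transfer of two hydrogens from an amine borane to a carbonyl group.

Comparing the two sides of the arrow gives the bond changes. H1 leaves N1 and goes to O6, while H4 leaves B4 and goes to C5. So H1-N1 and B4-H4 break, H1-O6 and H4-C5 form, and C5-O6 drops to a single bond. On the right, N1 keeps its methyl group and its methylene, and B4 keeps two hydrogens. The formal charges are gone from the drawing. The other molecule on the right has the former H4 on C5 and the former H1 on O6. The cyano group and the methyl group stay untouched in the drawing.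

Now to the numbers, and a word on how they are taken. Here the level is B3LYP-D3(BJ)/def2-SVP in the gas phase, energies are told in electronic energy and a barrier is measured from the complex of the two partners, save where something else is named. By bond order is meant the Wiberg bond order in the IAO basis, by charge the IAO charge.

Look at H1 with N1 and O6, and at H4 with B4 and C5. 1% of the way along the stretch of the path in which the bonds change, the electronic energy at B3LYP-D3(BJ)/def2-SVP in the gas phase lies 3.8 kcal/mol above the complex of the two partners; H1-O6 measures 1.69 Å (bond order 0.10), H4-C5 measures 2.07 Å (0.07), H1-N1 measures 1.04 Å (0.78), B4-H4 measures 1.24 Å (0.89).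

Where does the transition state for moving H1 and H4 lie? The transition state lies at 41% of the stretch of the path in which the bonds change.

How high is the barrier for moving H1 and H4? The calculation gives a barrier of 8.2 kcal/mol in electronic energy above the complex of the two partners at B3LYP-D3(BJ)/def2-SVP in the gas phase. Beside it stands a barrier of 12.2 kcal/mol in electronic energy above the complex of the two partners at ωB97M-V/def2-TZVP//B3LYP-D3(BJ)/def2-SVP in the gas phase.

Is the transition state early or late for the bonds around H1 and H4? Early or late is judged here by the bond orders: on average the four forming and breaking bonds have come 35% of their way at the transition state (early under 40%, late over 60%), which makes it early; the place on the way, in per cent of the stretch, is a second measure. Along the path the bonds change in one stage.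

Now back to the four bonds H1-O6, H4-C5, H1-N1 and B4-H4. 74% of the way along the stretch of the path in which the bonds change, the electronic energy at B3LYP-D3(BJ)/def2-SVP in the gas phase lies 10.4 kcal/mol below the complex of the two partners; H1-O6 measures 0.98 Å (bond order 0.77), H4-C5 measures 1.12 Å (0.84), H1-N1 measures 1.70 Å (0.11), B4-H4 measures 1.76 Å (0.11).

At 74% of that stretch the path is not yet at its end: the energy there lies 12.3 kcal/mol above the minimum at the product end of the path. The step comes with a reaction energy that comes to -22.7 kcal/mol in electronic energy between the minima at the two ends of the path at B3LYP-D3(BJ)/def2-SVP in the gas phase.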